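Both members share one skeleton: `C=[C:3]([C:2]#N)/[C:9](C)=[N:6]/N` and `C=[C:3]([C:2]#N)/[C:9](C)=[N:6]/O`. A cyano group sits on C3 through its carbon C2, C9 carries a methyl group, and C9 is doubly bonded to N6. In the step considered, `C=[C:3]([C:2]#N)/[C:9](C)=[N:6]/N>>C=[C:3]=[C:9](C)[N:6](N)[C:2]#N` for the amino member, N6-C2 forms and C3-C2 breaks, and the reacting atoms form a ring of four atoms at the transition state. The one change lies on N6 itself, an atom that takes up a new bond: an amino group in one member, a hydroxy group in the other.

From the structures the forecaster pictured the cyano fragment sliding across the three-atom unit while the backbone would take on positive character. The forecaster reasoned that two things should count, namely how readily N6 would receive the incoming carbon and how well the positive charge would be supported. It reasoned that an amino nitrogen should donate its lone pair to N6 where a hydroxy oxygen would keep its electrons to itself. The forecaster expected the amino member to have the lower barrier by a moderate margin.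

A word on conventions: barriers are counted from the minimum at the reactant end of the path; unless something else is named they are given in electronic energy, in the gas phase, at ωB97M-V/def2-TZVP//B3LYP-D3(BJ)/def2-SVP. On the order of the two barriers, the blind forecast that the amino member would have the lower barrier holds: the barrier in electronic energy above the minimum at the reactant end of the path at ωB97M-V/def2-TZVP//B3LYP-D3(BJ)/def2-SVP in the gas phase for the hydroxy member, 80.9 kcal/mol, is higher than that for the amino member, 74.0 kcal/mol. The blind forecast of 4.0 kcal/mol for the gap by which the amino member would lie below the other, both barriers taken in electronic energy above the minimum at the reactant end of the path at ωB97M-V/def2-TZVP//B3LYP-D3(BJ)/def2-SVP in the gas phase, came out 2.9 kcal/mol too small. Stated from one member to the other, the barrier in electronic energy above the minimum at the reactant end of the path at ωB97M-V/def2-TZVP//B3LYP-D3(BJ)/def2-SVP in the gas phase of the hydroxy member lies 6.9 kcal/mol above that of the amino member.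

The transition states can then be examined atom by atom; by bond order is meant the Wiberg bond order in the IAO basis, by charge the IAO charge, at B3LYP-D3(BJ)/def2-SVP. For the two bonds to the migrating carbon, the two members are about the same in the share of its change in bond order that N6-C2 has made, the share of its change in bond order that C3-C2 has made and the charge on C2, all at the transition state. In position along the path, the transition state is late in both members. The substituted atom comes next: the charge on N6 at the transition state of the amino member, -0.01 e, is more negative than that at the transition state of the hydroxy member, 0.05 e. At the carbon that releases the cyano group, the charge on C3 at the transition state of the amino member, -0.12 e, is more negative than that at the transition state of the hydroxy member, -0.09 e. As for where the step ends, the reaction energy in electronic energy between the minima at the two ends of the path at ωB97M-V/def2-TZVP//B3LYP-D3(BJ)/def2-SVP in the gas phase for the hydroxy member, 39.6 kcal/mol, is higher than that for the amino member, 33.0 kcal/mol. At the geometry's own level the amino member has a barrier of 70.1 kcal/mol in electronic energy above the minimum at the reactant end of the path at B3LYP-D3(BJ)/def2-SVP in the gas phase for the amino member. The hydroxy member shows a barrier of 75.6 kcal/mol in electronic energy above the minimum at the reactant end of the path at B3LYP-D3(BJ)/def2-SVP in the gas phase for the hydroxy member.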